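The forecaster's first thought on seeing `CC(C)[C:2]12O[N:5]1[C:4](O)=[CH:7]2` would be about the small rings. Let us draw what it saw. A three-membered ring of C2, the oxygen and N5 shares the C2-N5 edge with a four-membered ring of C2, N5, C4 and C7. C2 carries the isopropyl group, C4 carries the hydroxyl group, and C4 and C7 are joined by a double bond. On the product side we have `CC(C)[c:2]1o[n:5][c:4](O)[cH:7]1`, a single five-membered ring in which C2 and N5 are linked only through the oxygen on one side and through C7 and C4 on the other. The one bond that breaks is C2-N5, and with it both small rings open in the same step.

The forecaster reasoned that giving up two small rings for one flat ring with six shared pi electrons should release a great deal of energy. It reasoned that a step so strongly exothermic should reach its transition state early, with the breaking bond stretched only in part. The forecaster thought the isopropyl group would steady positive character growing on C2, and that the hydroxyl group would push electron density toward N5. The forecaster judged the breaking bond to be weak, since it lies in a three-membered ring next to the nitrogen-oxygen bond. The barrier was therefore expected to lie below that of an ordinary carbon-nitrogen cleavage.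

Now we go to the geometry. We start with the fused edge, and the calculation gives C2-N5 measuring 1.45 Å at the reactant end of the path. At the saddle point it gives C2-N5 measuring 1.87 Å at the transition state, and the mode that carries the molecule across has a single imaginary frequency of 770i cm-1. The reacting atoms C2 and N5 there form a ring of three atoms with the bridging oxygen. As for the course of the path, along the path the bonds change in one stage.

How far has the bond gone at that point? Before we write anything on the board, a word on conventions: the bond orders are of Wiberg's kind, in the IAO basis and the charges are IAO charges, at B3LYP-D3(BJ)/def2-SVP. The calculation gives a C2-N5 bond order of 0.40 at the transition state, and C2-N5 has made 65% of its change in bond order. Around the ring the calculation gives a C2-C7 bond order of 1.04, a C4-C7 bond order of 1.51 and a C4-N5 bond order of 1.12.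

What about the charges at the two ends of the breaking bond? For C2 the calculation gives a charge of 0.34 e on C2 at the reactant end of the path and then a charge of 0.45 e on C2 at the transition state. For N5 it gives a charge of -0.19 e on N5 at the reactant end of the path and then a charge of -0.35 e on N5 at the transition state.

Only now do we need energies, and for these the level is ωB97M-V/def2-TZVP//B3LYP-D3(BJ)/def2-SVP in the gas phase and the energies are given in electronic energy, unless something else is named; a barrier is counted from the minimum at the reactant end of the path. For the step as a whole the calculation gives a reaction energy of -66.8 kcal/mol in electronic energy between the minima at the two ends of the path at ωB97M-V/def2-TZVP//B3LYP-D3(BJ)/def2-SVP in the gas phase. For the climb to the saddle point it gives a 21.3 kcal/mol barrier in electronic energy above the minimum at the reactant end of the path at ωB97M-V/def2-TZVP//B3LYP-D3(BJ)/def2-SVP in the gas phase.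

We can now go through the items one at a time. On the length of the breaking bond: the blind forecast of 1.95 Å for C2-N5 at the transition state came out 0.08 Å too long, which counts as a hit. On the position of the transition state: the blind forecast that the transition state would be early does not hold: this is a late transition state. On the height of the barrier: the blind forecast of 16.0 kcal/mol for the barrier in electronic energy above the minimum at the reactant end of the path at ωB97M-V/def2-TZVP//B3LYP-D3(BJ)/def2-SVP in the gas phase came out 5.3 kcal/mol too low.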